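`C[C:7]1(C)[CH:9]=[C:1](C(=O)C(F)(F)F)[CH:8]=[CH:4][S:5]1>>C[C:7](C)=[CH:9]/[C:1](C(=O)C(F)(F)F)=[CH:8]\[CH:4]=[S:5]`

`C[C:7]1(C)[CH:9]=[C:1](c2cc(F)cc(F)c2)[CH:8]=[CH:4][S:5]1>>C[C:7](C)=[CH:9]/[C:1](c1cc(F)cc(F)c1)=[CH:8]\[CH:4]=[S:5]`

As drawn, from left to right, either reaction is a six-electron ring opening of a 2H-thiopyran, in which the bond from sulfur to the saturated ring carbon breaks, to an open-chain thiocarbonyl compound with a cis middle double bond.

Same in both: a six-membered ring of S5, C4, C8, C1, C9 and C7, with two methyl groups on the saturated C7 and a hydrogen each on C4, C8 and C9. The ring double bonds are drawn at C9-C1 and C8-C4. In the trifluoroacetyl member and the 3,5-difluorophenyl member alike, S5-C7 breaks and no bond forms. The double bonds shift as well: C7-C9, C1-C8 and S5-C4 each rise to a double bond, while C9-C1 and C8-C4 each drop to a single bond.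

The one thing that differs is the group on C1. The trifluoroacetyl member has a ketone carbonyl carbon bonded to C1, and that carbon carries a trifluoromethyl group. The 3,5-difluorophenyl member has a benzene ring bonded to C1 through one ring carbon, with fluorine on both positions meta to that carbon. C1 is neither end of S5-C7: it stands two bonds from C7 and three from S5, and C9-C1 and C1-C8 both end on it.

Each product is an open chain running S5, C4, C8, C1, C9, C7: a thiocarbonyl end at S5-C4, the double bond C1-C8 in the middle carrying the group, and the double bond C7-C9 at the other end with the two methyl groups on C7.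

The two barriers have the same kind of zero: the reactant at its lowest located minimum; gaps of 1.0 kcal/mol or less are left uncalled; both levels use one set of geometries, optimised at B3LYP-D3(BJ)/def2-SVP; every barrier below is an electronic energy in the gas phase.

At M06-2X/def2-TZVP, the trifluoroacetyl member has a barrier of 32.1 kcal/mol and the 3,5-difluorophenyl member one of 28.8 kcal/mol, a gap of 3.3 kcal/mol with the 3,5-difluorophenyl member as the lower.

At ωB97M-V/def2-TZVP the calculation gives 33.4 kcal/mol for the trifluoroacetyl member and 30.2 kcal/mol for the 3,5-difluorophenyl member; between the two lies a gap of 3.2 kcal/mol, the 3,5-difluorophenyl member being the lower.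

The trifluoroacetyl member's barrier moves by +1.3 kcal/mol from M06-2X/def2-TZVP to ωB97M-V/def2-TZVP, the 3,5-difluorophenyl member's by +1.4 kcal/mol; the gap, the 3,5-difluorophenyl member's barrier less the trifluoroacetyl member's, goes from -3.3 kcal/mol to -3.2 kcal/mol: a move of 0.1 kcal/mol.

Among 263 counted pairs that 242 reactions of the class form, a single barrier moves by a median of 1.2 kcal/mol, the gap of a pair by a median of 0.2 kcal/mol, signs left aside; eight of ten gaps stay within 0.4 kcal/mol; 154 of the pairs have a gap that is called at M06-2X/def2-TZVP: at ωB97M-V/def2-TZVP the order is kept in 148 of these, turned round in none and too close to call in 6; this pair is one of those counted.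

Where a further pair of the class comes in, take the gap at M06-2X/def2-TZVP as the estimate of the gap at ωB97M-V/def2-TZVP, usually to within 0.4 kcal/mol; a single barrier is another matter: its median move, 1.2 kcal/mol, is at least twice the gap's, 0.2 kcal/mol; what is counted is what the change of level does to a pair's gap, not the error of either level.

The gap of this pair moves by 0.1 kcal/mol, which lies within the 0.4 kcal/mol that covers eight cases of ten; and the order stands: the lower barrier is the 3,5-difluorophenyl member's at M06-2X/def2-TZVP and at ωB97M-V/def2-TZVP.

How often such an estimate holds was counted on some computed cases of the class; for further cases it may hold less often.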